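How far, and which way, does the barrier of a step like this one move between two kinds of calculation, and what should I allow for on the next one?

Read `[N-:1]=[N+:2]=[O:4].CC(=O)N(C)[CH:7]=[CH2:5]>>CC(=O)N(C)[C@@H:7]1[N:1]=[N:2][O:4][CH2:5]1` for the bonds to be made: O4-C5 and N1-C7 form, and of the drawn double bonds O4-N2 drops to a single bond and C5-C7 drops to a single bond. As drawn, from left to right, this step is a 1,3-dipolar cycloaddition of nitrous oxide to an alkene.

Nitrous oxide is a chain of three atoms, N1, N2 and O4, drawn with a negative charge on N1, a positive charge on N2 and a double bond on each side of N2. The alkene has a methylene end, C5, and a carbon C7 that carries one hydrogen and the nitrogen of an amide. That nitrogen also bears a methyl group and an acetyl group. In the product a new five-membered ring holds N1, N2, O4, C5 and C7, and the formal charges are gone. C5 is now a ring methylene between O4 and C7, and C7 is a stereocentre bearing N1, C5, one hydrogen and the amide nitrogen.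

Barriers from the separated molecules, in electronic energy, in the gas phase, on geometries optimised at B3LYP-D3(BJ)/def2-SVP. +3.0 kcal/mol: by so much this step's barrier moves from B3LYP-D3(BJ)/def2-SVP, 27.4 kcal/mol, to B3LYP-D3(BJ)/def2-TZVP, 30.4 kcal/mol. Over 284 steps of the class, computed alike, that change has a median of +3.4 kcal/mol; its middle eight tenths run from +3.0 kcal/mol to +4.0 kcal/mol: this step lies at the lower edge of that span. What carries over to a next step computed alike is the barrier at B3LYP-D3(BJ)/def2-SVP plus the class's median, with an allowance of 0.6 kcal/mol, as an estimate of the barrier at B3LYP-D3(BJ)/def2-TZVP: it held in eight of ten or more of these steps. With no median added, this step's two barriers, 27.4 kcal/mol and 30.4 kcal/mol, are 3.0 kcal/mol apart; counting the median in, the sum is 30.8 kcal/mol, the distance 0.4 kcal/mol: within the allowance. This step is one of the 284 steps counted.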